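Which bonds change in the step `C/[CH:1]=[CH:3]/[CH2:7][B-:6](F)(F)[N+:2](C1OCCO1)=[CH2:5]>>C[C@H:1]([CH2:5][N:2](C1OCCO1)[B:6](F)F)[CH:3]=[CH2:7]`, and where does its barrier stand among the steps of its class?

In the reactant, B6 carries two fluorine atoms and a formal negative charge, and N2 carries a formal positive charge. N2 is bonded to B6, double-bonded to the methylene end C5, and bonded to a carbon of a saturated ring of five atoms, a carbon that stands between the two ring oxygens. B6 also carries the methylene C7, which is joined to C3, and C3 is double-bonded to C1, which bears a methyl group.

As drawn, from left to right, this step is a transfer of the allyl group from boron to the imine carbon within the adduct of an allylborane with an imine, over a ring of six, giving an aminoborane.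

The new bond is C1-C5, and C7-B6 breaks. C1-C3 drops to a single bond, C3-C7 rises to a double bond, and N2-C5 drops to a single bond. In the product `[CH2:7]=[CH:3][C@H:1](C)[CH2:5][N:2]([B:6](F)F)C1OCCO1`, C3 and C7 make up a terminal vinyl group on C1, and C1 is a stereocentre carrying hydrogen, the methyl group, C3 and C5. C5 is a methylene between C1 and N2. B6 is bonded to N2 and two fluorine atoms, and neither B6 nor N2 bears a formal charge.

No structure was relaxed in a solvent model: each such model acts on the gas-phase geometries as they are; the level is B3LYP-D3(BJ)/def2-SVP throughout, and the kind of energy is electronic; a barrier is counted from the reactant at its lowest located minimum. This step's numbers are for its boat transition state.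

From the gas phase to a conductor-like polarizable continuum model of toluene this step's barrier goes from 10.1 kcal/mol to 11.4 kcal/mol; the shift with the change of medium is +1.3 kcal/mol.

Looking at all 81 counted steps of this class, the same change of medium shifts the barrier by +1.2 kcal/mol in the median, and by +0.5 kcal/mol to +1.8 kcal/mol in eight of ten; this step is one of the counted; it lies within that span.

Should a further step of the class come up, the barrier in the gas phase plus 1.2 kcal/mol serves as the estimate of the one in the conductor-like model of toluene; the margin on that is 0.7 kcal/mol, the farthest that the span runs from its median; the margin tells how well the one medium's barrier can stand in for the other's, nothing on the continuum model's accuracy; with 0.7 kcal/mol of margin on 1.2 kcal/mol, eight cases of ten share the sign of the shift, while its size runs from +0.5 kcal/mol to +1.8 kcal/mol.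

This step's barrier by the rule is 10.1 kcal/mol plus 1.2 kcal/mol, which is 11.3 kcal/mol, beside 11.4 kcal/mol computed in the conductor-like model of toluene; the two lie 0.1 kcal/mol apart, inside the margin; had nothing been added, 1.3 kcal/mol would lie between the two.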